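`CCC/[C:5](C)=[S+:8]/[O-:6].c1cncc([C:4]#[CH:7])c1`

Start with the ring in which the bonds change: at the saddle point the reacting atoms C5, S8, O6, C4 and C7 form a ring of five atoms, and the reaction as drawn is `CCC/[C:5](C)=[S+:8]/[O-:6].c1cncc([C:4]#[CH:7])c1>>CCC[C@@:5]1(C)[S:8][O:6][C:4](c2cccnc2)=[CH:7]1`. As drawn, from left to right, this step is a 1,3-dipolar cycloaddition of a sulfine (a thiocarbonyl oxide) to an alkyne.

What can you read off the structures? On the left, C5 carries a propyl chain and a methyl group and is double-bonded to S8. S8 bears a formal positive charge and holds O6, which bears a formal negative charge. The partner is a pyridine ring with a triple bond attached: C4 is the carbon joined to the ring, and C7 is the terminal carbon with its hydrogen. Which bonds must change? Two bonds form, C5-C7 and O6-C4. C5-S8 drops to a single bond. C4-C7 is drawn triple on the left and double on the right. C7 is joined to C5 and O6 to C4, so a ring closes in the product.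

Where do the numbers come from? The saddle point and the minima on both sides were optimised at B3LYP-D3(BJ)/def2-SVP, and every other level you meet here is a single point on those geometries. So two questions are open. How high is this barrier at each level? And how far apart do the levels put it?

What follows is electronic energy at B3LYP-D3(BJ)/def2-SVP in the gas phase wherever nothing else is named, with each barrier counted from the separated molecules. For the level that found the geometry, the calculation gives a 13.3 kcal/mol barrier in electronic energy above the separated molecules at B3LYP-D3(BJ)/def2-SVP in the gas phase. Now take the single points, one functional after another. The first of them returns a 21.3 kcal/mol barrier in electronic energy above the separated molecules at B3LYP/6-31G(d)//B3LYP-D3(BJ)/def2-SVP in the gas phase. The next functional brings a 19.5 kcal/mol barrier in electronic energy above the separated molecules at PBE0-D3(BJ)/def2-TZVP//B3LYP-D3(BJ)/def2-SVP in the gas phase. The last functional comes with two basis sets, and you can read them in turn. One of them yields a 21.5 kcal/mol barrier in electronic energy above the separated molecules at ωB97X-D/6-311+G(d,p)//B3LYP-D3(BJ)/def2-SVP in the gas phase. The other yields a 26.1 kcal/mol barrier in electronic energy above the separated molecules at ωB97X-D/def2-TZVP//B3LYP-D3(BJ)/def2-SVP in the gas phase.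

What about the two ends of the step, the separated molecules and the product? The level of the geometry returns a reaction energy in electronic energy between the separate, relaxed molecules of the two sides at B3LYP-D3(BJ)/def2-SVP in the gas phase that comes to -59.7 kcal/mol. The first single point has a reaction energy in electronic energy between the separate, relaxed molecules of the two sides at B3LYP/6-31G(d)//B3LYP-D3(BJ)/def2-SVP in the gas phase that comes to -50.8 kcal/mol. Then comes a reaction energy in electronic energy between the separate, relaxed molecules of the two sides at PBE0-D3(BJ)/def2-TZVP//B3LYP-D3(BJ)/def2-SVP in the gas phase that comes to -49.8 kcal/mol. The last functional, with its two basis sets, gives a reaction energy in electronic energy between the separate, relaxed molecules of the two sides at ωB97X-D/6-311+G(d,p)//B3LYP-D3(BJ)/def2-SVP in the gas phase that comes to -55.4 kcal/mol. Its second basis set gives a reaction energy in electronic energy between the separate, relaxed molecules of the two sides at ωB97X-D/def2-TZVP//B3LYP-D3(BJ)/def2-SVP in the gas phase that comes to -45.9 kcal/mol.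

How far does each barrier stand from the one at the geometry's own level? Go through the single points in the same order. For the first, going from B3LYP-D3(BJ)/def2-SVP to B3LYP/6-31G(d)//B3LYP-D3(BJ)/def2-SVP, in electronic energy in the gas phase, raises the barrier, counted from the separated molecules, by 8.0 kcal/mol. With the next functional, going from B3LYP-D3(BJ)/def2-SVP to PBE0-D3(BJ)/def2-TZVP//B3LYP-D3(BJ)/def2-SVP, in electronic energy in the gas phase, raises the barrier, counted from the separated molecules, by 6.2 kcal/mol. Then, going from B3LYP-D3(BJ)/def2-SVP to ωB97X-D/6-311+G(d,p)//B3LYP-D3(BJ)/def2-SVP, in electronic energy in the gas phase, raises the barrier, counted from the separated molecules, by 8.2 kcal/mol. And for the final single point, going from B3LYP-D3(BJ)/def2-SVP to ωB97X-D/def2-TZVP//B3LYP-D3(BJ)/def2-SVP, in electronic energy in the gas phase, raises the barrier, counted from the separated molecules, by 12.8 kcal/mol.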